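`CN(C)C(=O)[CH2:1][C:4](=O)[N:9]=[N+:5]=[N-:7]>>CN(C)C(=O)[CH2:1][N:9]=[C:4]=O.[N:5]#[N:7]`

`O=[C:4]([N:9]=[N+:5]=[N-:7])[CH2:1]Oc1ccccc1>>[N:7]#[N:5].O=[C:4]=[N:9][CH2:1]Oc1ccccc1`

The two reactions shown share their class: either one, taken from left to right as drawn, is a Curtius rearrangement.

The one change between the two structures is the group on C1: a dimethylcarbamoyl group in the dimethylcarbamoyl member, a phenoxy group in the phenoxy member. The dimethylcarbamoyl group is joined to C1 through its carbonyl carbon, the phenoxy group through its oxygen. On the left-hand side of each reaction stands one molecule, an acyl azide: C1 is a methylene carbon bonded to the carbonyl carbon C4, and C4 carries the chain of N9, N5 and N7. On the right-hand side stand two molecules, an isocyanate and molecular nitrogen. The right-hand side has one new bond, C1-N9. Two bonds are gone, C1-C4 and N9-N5. C4-N9, drawn single on the left, rises to a double bond. N5-N7, drawn double on the left, rises to a triple bond in the nitrogen molecule. In both members the changed group sits directly on C1, an atom whose bonds change: on the left-hand side C1 joins it to C4, and on the right-hand side C1 joins it to N9.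

At neither level is a structure relaxed again: reactants and products stand as optimised at B3LYP-D3(BJ)/def2-SVP; two reaction energies within 1.0 kcal/mol of each other are too close to call; otherwise the more negative one is named as the lower; one definition serves both members: right-hand side less left-hand side, taken between the separate, relaxed molecules of the two sides; the four reaction energies are electronic energies, computed for the gas phase.

At M06-2X/def2-TZVP, -54.1 kcal/mol is computed as the reaction energy of the dimethylcarbamoyl member, -56.7 kcal/mol as that of the phenoxy member: a difference of 2.6 kcal/mol, and the phenoxy member lies lower.

Taken at ωB97M-V/def2-TZVP, the reaction energy is -54.4 kcal/mol in the dimethylcarbamoyl member's case and -57.0 kcal/mol in the phenoxy member's; the difference comes to 2.6 kcal/mol, and the lower value belongs to the phenoxy member.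

Run the phenoxy member's reaction forwards and the dimethylcarbamoyl member's backwards, on paper: the energy of that exchange is the phenoxy member's reaction energy less the dimethylcarbamoyl member's.

The step from M06-2X/def2-TZVP to ωB97M-V/def2-TZVP changes the reaction energy of the dimethylcarbamoyl member by -0.3 kcal/mol and that of the phenoxy member by -0.3 kcal/mol: the difference stays at -2.6 kcal/mol, the same to the tenth.

Within the class (297 counted pairs from 203 reactions), the median shift of a reaction energy is 0.2 kcal/mol in size, the median change of a difference 0.1 kcal/mol; eight in ten differences change by 0.3 kcal/mol or less; ranking is possible at M06-2X/def2-TZVP for 143 pairs: at ωB97M-V/def2-TZVP the ranking comes out the same in 138, opposite in none, too close to call in 5; this pair was itself counted.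

For one more pair from the class, no correction is applied: the difference at M06-2X/def2-TZVP is taken over at ωB97M-V/def2-TZVP, and eight times out of ten that misses by 0.3 kcal/mol or less; the ranking is kept in 138 of 143 ranked pairs; single reaction energies are shifted at least twice as much, 0.2 kcal/mol against 0.1 kcal/mol in the median; the 0.3 kcal/mol reflects how the differences scatter, not how accurate either level is.

In this pair the difference is the same to the tenth at both settings, within the rule's 0.3 kcal/mol; the phenoxy member stays the lower member, at M06-2X/def2-TZVP and at ωB97M-V/def2-TZVP.

How often such an estimate holds was counted on some computed cases of the class; for further cases it may hold less often.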